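Let me get the bonds straight. In `[BH3-:8][NH3+:3].C[C:7](C)=[N:5]c1cc(F)cc(F)c1>>[BH2:8][NH2:3].C[CH:7](C)[NH:5]c1cc(F)cc(F)c1`, H3-N5 and H8-C7 have to form, and H3-N3 and B8-H8 have to break. H3 starts on N3 and H8 starts on B8. H3 ends on N5 and H8 ends on C7. C7-N5 drops to a single bond. N3 and B8 stay joined, and each carries two hydrogens in the product. The aryl ring with its two fluorines stays on N5.

As drawn, from left to right, this step is a transfer of two hydrogens from an amine borane to an imine.

I fix the structures now. The saddle point and the minima on both sides were optimised at B3LYP-D3(BJ)/def2-SVP, and every other level is a single point on those geometries. So what does each other level do to the barrier? In which direction does each shift go, and by how much? I will take the levels one basis set after another. What follows is electronic energy at B3LYP-D3(BJ)/def2-SVP in the gas phase wherever nothing else is named, with each barrier counted from the separated molecules.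

I start on the other basis set. In electronic energy in the gas phase, the change from B3LYP-D3(BJ)/def2-SVP to B3LYP/6-31G(d)//B3LYP-D3(BJ)/def2-SVP raises the barrier, counted from the separated molecules, by 10.8 kcal/mol (this shift includes the effect of dropping the dispersion correction). I stay on that basis set for the next level. In electronic energy in the gas phase, the change from B3LYP-D3(BJ)/def2-SVP to B3LYP-D3(BJ)/6-31G(d)//B3LYP-D3(BJ)/def2-SVP raises the barrier, counted from the separated molecules, by 2.7 kcal/mol. Then I take the last level, with its own functional and basis set. In electronic energy in the gas phase, the change from B3LYP-D3(BJ)/def2-SVP to PBE0-D3(BJ)/def2-TZVP//B3LYP-D3(BJ)/def2-SVP raises the barrier, counted from the separated molecules, by 1.5 kcal/mol.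

Those are the shifts. Now I want the barriers themselves, with the geometry's own level at the head and the others in the same order. The barrier in electronic energy above the separated molecules in the gas phase, always with the saddle point and the minima on both sides as optimised at B3LYP-D3(BJ)/def2-SVP, comes to 5.4 kcal/mol at B3LYP-D3(BJ)/def2-SVP, 16.2 kcal/mol at B3LYP/6-31G(d), 8.1 kcal/mol at B3LYP-D3(BJ)/6-31G(d) and 6.9 kcal/mol at PBE0-D3(BJ)/def2-TZVP.

That leaves the far end of the path. What is the energy of the two products, each relaxed on its own, against the two reactants? I keep the same order of levels.

The calculation puts the step at a reaction energy of -30.0 kcal/mol in electronic energy between the separate, relaxed molecules of the two sides at B3LYP-D3(BJ)/def2-SVP in the gas phase. Then comes a reaction energy of -26.2 kcal/mol in electronic energy between the separate, relaxed molecules of the two sides at B3LYP/6-31G(d)//B3LYP-D3(BJ)/def2-SVP in the gas phase. Next I have a reaction energy of -26.5 kcal/mol in electronic energy between the separate, relaxed molecules of the two sides at B3LYP-D3(BJ)/6-31G(d)//B3LYP-D3(BJ)/def2-SVP in the gas phase. The last entry is a reaction energy of -28.6 kcal/mol in electronic energy between the separate, relaxed molecules of the two sides at PBE0-D3(BJ)/def2-TZVP//B3LYP-D3(BJ)/def2-SVP in the gas phase.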